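`C[C-:3]([N+:7](c1cccnc1)=[CH2:5])[CH:2]=[C:1](C)[CH3:10]`

The bonds at stake are H10-C5 and H10-C10, as drawn for the 3-pyridyl member: `C[C-:3]([N+:7](c1cccnc1)=[CH2:5])[CH:2]=[C:1](C)[CH3:10]>>C/[C:3]([N:7](c1cccnc1)[CH3:5])=[CH:2]/[C:1](C)=[CH2:10]`. H10-C5 forms and H10-C10 breaks: a hydrogen moves from the methyl carbon C10 over to the methylene end C5. Along the chain, C10-C1 and C2-C3 rise to double bonds, while C1-C2 and N7-C5 drop to single bonds.

Now change one group. In the ethyl member, `[CH2:5]=[N+:7](CC)[C-:3](C)[CH:2]=[C:1](C)[CH3:10]`, an ethyl group takes the place of the 3-pyridyl group on N7, and the rest of the molecule is drawn alike. N7 is bonded directly to C5, the carbon that takes up H10, while the hydrogen leaves from C10 at the other end of the chain. The changed group therefore sits next to an atom that gains a bond.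

What does the swap do to the barrier? Does it touch the new bond at C5, the breaking one at C10, or both? Where does the step end in each case?

Unless something else is named, barriers are counted from the reactant at its lowest located minimum and given in electronic energy, in the gas phase, at ωB97M-V/def2-TZVP//B3LYP-D3(BJ)/def2-SVP. In the calculation, from the 3-pyridyl member to the ethyl member the barrier in electronic energy above the reactant at its lowest located minimum at ωB97M-V/def2-TZVP//B3LYP-D3(BJ)/def2-SVP in the gas phase goes up by 1.5 kcal/mol, from 7.7 kcal/mol to 9.2 kcal/mol.

Now the two saddle points, bond by bond. By bond order is meant the Wiberg bond order in the IAO basis, by charge the IAO charge, at B3LYP-D3(BJ)/def2-SVP. The group stands beside C5. The bond to look at next is H10-C5. How long is it while the hydrogen is in transit? The 3-pyridyl member has H10-C5 measuring 1.57 Å at the transition state of the 3-pyridyl member, and the ethyl member has H10-C5 measuring 1.54 Å at the transition state of the ethyl member.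

Then comes the breaking bond, H10-C10, along with the charges on the atoms that pass the hydrogen across. The two members are about the same in the H10-C10 distance, the charge on H10, the charge on C10 and the charge on C5, all at the transition state.

How do the making and the breaking share the work within each member? The calculation finds that at the transition state of the 3-pyridyl member, H10-C10 and H10-C5 are about equally far along. H10-C10 and H10-C5 are about equally far along at the transition state of the ethyl member. As for where the saddle point lies, the transition state is early in both members.

The step ends at `C=C(C)/C=C(/C)N(C)c1cccnc1` for the 3-pyridyl member and at `C=C(C)/C=C(/C)N(C)CC` for the ethyl member, with no formal charges left in either. For the energy of the whole step, the reaction energy in electronic energy between the reactant and the product, each at its lowest located minimum at ωB97M-V/def2-TZVP//B3LYP-D3(BJ)/def2-SVP in the gas phase for the ethyl member, -23.7 kcal/mol, is higher than that for the 3-pyridyl member, -30.9 kcal/mol.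

A second reading of the two barriers closes the comparison: the barrier in electronic energy above the reactant at its lowest located minimum at B3LYP-D3(BJ)/def2-SVP in the gas phase for the ethyl member, 6.7 kcal/mol, is higher than that for the 3-pyridyl member, 5.1 kcal/mol.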